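All the forecaster had was the drawing of the step, the list of bonds that change, the level and the medium; it had no number from the calculation. The step as drawn: `C[C:8]1=[C:9](c2cccc(C#N)c2)[N:2](C)[C:1](=[O:4])[C:7]1=O>>C[C:8](/[C:9](c1cccc(C#N)c1)=[N:2]/C)=[C:7]=O.[C-:1]#[O+:4]`. The step drawn here, read from left to right, is a loss of carbon monoxide from a pyrrole-2,3-dione to an imidoylketene.

The ring of the reactant has five atoms: N2, C1, C7, C8 and C9. C1 carries O4 as a carbonyl oxygen, and C7 carries a second carbonyl oxygen. N2 and C8 each bear a methyl group, and C9 bears an aryl ring with a cyano group. On the right of the arrow, C1 and O4 have left as carbon monoxide. N2-C1 breaks and C1-C7 breaks, so C1 loses both of its ring bonds. The four remaining ring atoms form an open chain, where N2-C9 rises to a double bond, C7-C8 rises to a double bond and C8-C9 drops to a single bond; in the leaving fragment, C1-O4 rises to a triple bond.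

From this the forecaster reasoned that the step would be uphill. Two strong single bonds would be traded for wider conjugation and a free diatomic. The transition state should therefore look like the products more than the reactant, which would make it late. The forecaster judged that nothing in this ring would make the loss of carbon monoxide easy, and it reasoned from there to a figure for the barrier. Both breaking bonds would then stand stretched at the transition state. The forecaster thought the bond between two carbonyl carbons the weaker one; it expected C1-C7 to stretch beyond N2-C1.

Now the optimised structures. The saddle point of the step carries a single imaginary frequency of 216i cm-1. The ring begins with N2-C1 at 1.39 Å at the reactant end of the path, and the saddle point has N2-C1 at 2.11 Å at the transition state. The forecast of 1.90 Å for N2-C1 was 0.21 Å too short. The other ring bond of C1 begins with C1-C7 at 1.56 Å at the reactant end of the path, and the saddle point has C1-C7 at 2.27 Å at the transition state. The forecast of 2.10 Å for C1-C7 was 0.17 Å too short. The two bonds share the motion across the saddle point: of the stretching of the two breaking bonds in the imaginary mode, N2-C1 makes up 38%.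

To say how far the bonds have come, a measure is needed, and charges are IAO charges and bond orders are Wiberg bond orders in the IAO basis, at B3LYP-D3(BJ)/def2-SVP. The two breaking bonds show a bond order of 0.30 for N2-C1 at the transition state and a bond order of 0.24 for C1-C7. Around them, the new chain shows a bond order of 1.68 for N2-C9, a bond order of 1.49 for C7-C8 and a bond order of 1.14 for C8-C9. The leaving fragment has a bond order of 2.33 for C1-O4. C1 itself carries 0.38 e on C1 at the reactant end of the path and then 0.18 e on C1 at the transition state. N2-C1 has made 75% of its change in bond order, and C1-C7 has made 73% of its change in bond order. On average the two breaking bonds stand at 74% of their change in bond order, with a synchronicity of 0.98 at the transition state. Along the path the bonds change in one stage. On the position of the saddle point along the path, the blind forecast that the transition state would be late holds: the saddle point is late.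

That leaves the energy of the step. Unless something else is named, an energy here is an electronic energy at ωB97M-V/def2-TZVP on geometries from B3LYP-D3(BJ)/def2-SVP in the gas phase, and a barrier is counted from the reactant at its lowest located minimum. The step as a whole has a reaction energy in electronic energy between the separate, relaxed molecules of the two sides at ωB97M-V/def2-TZVP//B3LYP-D3(BJ)/def2-SVP in the gas phase that comes to 31.4 kcal/mol. The surroundings come in through continuum models. Going from the gas phase to a conductor-like polarizable continuum model of toluene at B3LYP-D3(BJ)/def2-SVP, in electronic energy, raises the barrier, counted from the reactant at its lowest located minimum, by 2.7 kcal/mol. Going from the gas phase to a conductor-like polarizable continuum model of acetonitrile at B3LYP-D3(BJ)/def2-SVP, in electronic energy, raises the barrier, counted from the reactant at its lowest located minimum, by 5.0 kcal/mol. Across five methods, the barrier in electronic energy above the reactant at its lowest located minimum in the gas phase, always with the saddle point and the minima on both sides as optimised at B3LYP-D3(BJ)/def2-SVP, comes to 49.9 kcal/mol at B3LYP-D3(BJ)/def2-SVP, 47.1 kcal/mol at B3LYP-D3(BJ)/6-31G(d), 57.7 kcal/mol at PBE0-D3(BJ)/def2-SVP, 50.7 kcal/mol at ωB97X-D/6-311+G(d,p) and 47.2 kcal/mol at ωB97M-V/def2-TZVP. The blind forecast of 38.0 kcal/mol for the barrier in electronic energy above the reactant at its lowest located minimum at ωB97M-V/def2-TZVP//B3LYP-D3(BJ)/def2-SVP in the gas phase was 9.2 kcal/mol too low.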